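Start with what is drawn. The reactant is `N[CH:6](N)[NH:1][N:4]=[CH2:7]`. C6 is a saturated carbon that carries two amino groups, the hydrogen H6 and the nitrogen N1. N1 bears a hydrogen of its own and is joined to N4, and N4 is doubly bonded to the methylene carbon C7. The chain thus runs from C6 over N1 and N4 to C7, with H6 hanging on one end of it.

What must happen to reach the product `N[C-:6](N)/[NH+:1]=[N:4]\[CH3:7]`? H6 changes its carbon. The bond C6-H6 breaks and the bond C7-H6 forms. As drawn, C6 ends with a negative formal charge, N1 with a positive one, and the double bond now stands between N1 and N4. At the transition state the reacting atoms form a ring of five atoms, made up of H6, C6, N1, N4 and C7.

What would one expect from these structures alone? The forecaster reasoned that a product with separated charges should lie high in the gas phase. It reasoned that the two amino groups on C6 would loosen the hydrogen and that they would do less for the carbanion left on C6. The forecaster judged C7 to be a weak taker of that hydrogen. From this it expected the breaking bond to run ahead of the forming one, and it expected a transition state that would be late. The forecaster thought that a lone migrating hydrogen should cross in one stage. It expected the cramped five-membered transfer geometry, the weak acceptor and the costly product to make the climb large.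

Two conventions are needed for the walk along the path. On the energies: unless something else is named, an energy here is an electronic energy at B3LYP-D3(BJ)/def2-SVP in the gas phase, and a barrier is counted from the minimum at the reactant end of the path. On the bonds: the bond orders are of Wiberg's kind, in the IAO basis.

Where does H6 stand in the opening part of the stretch? The two carbon-hydrogen contacts are the thing to watch, and at 23% of the stretch of the path in which the bonds change the electronic energy at B3LYP-D3(BJ)/def2-SVP in the gas phase is 22.1 kcal/mol above the minimum at the reactant end of the path, with C7-H6 at 1.80 Å (bond order 0.13), C6-H6 at 1.18 Å (0.79).

Where along this stretch is the top? The calculation's reply is that the transition state comes at 53% of the stretch of the path in which the bonds change. Concerning that position, the blind forecast that the transition state would be late does not hold: judged by how far the bond changes have come, the transition state is central.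

How do the two bonds to H6 share the work? The forecast that C6-H6 would change before C7-H6 along the path does not hold: along the path C6-H6 and C7-H6 change together.

How high is the top? The path passes over a barrier in electronic energy above the minimum at the reactant end of the path at B3LYP-D3(BJ)/def2-SVP in the gas phase that comes to 39.4 kcal/mol. Single-point energies on the same geometries give a barrier in electronic energy above the minimum at the reactant end of the path at ωB97M-V/def2-TZVP//B3LYP-D3(BJ)/def2-SVP in the gas phase that comes to 43.6 kcal/mol. As for the height, the blind forecast of 42.0 kcal/mol for the barrier in electronic energy above the minimum at the reactant end of the path at B3LYP-D3(BJ)/def2-SVP in the gas phase came out 2.6 kcal/mol too high.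

What is left to look at is the product end, where the former H6 belongs to C7 and the distance to C6 tells how it has parted from its old carbon: at 97% of the stretch of the path in which the bonds change the electronic energy at B3LYP-D3(BJ)/def2-SVP in the gas phase is 28.6 kcal/mol above the minimum at the reactant end of the path, with C7-H6 at 1.14 Å (bond order 0.88), C6-H6 at 2.13 Å (0.07).

Is there any pause between the two ends? With regard to the shape of the path, the blind forecast that the path would run in one stage holds: along the path the bonds change in one stage.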